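Look at the two reactants before anything else. One is `C#CN(C)N=[C:2]=[NH:4]`, the other is `[H][H]`. C2 is the middle carbon of a cumulated unit: on one side it is doubly bonded to the terminal nitrogen N4, which carries a hydrogen of its own, and on the other side to a nitrogen that is joined to a further nitrogen bearing a methyl group and an ethynyl group. The product is `C#CN(C)/N=[CH:2]/[NH2:4]`. What has to happen? C2-Ha forms, N4-Hb forms, and Hb-Ha breaks. In the drawn structures N4-C2 drops to a single bond. The four reacting atoms make up a ring of four atoms at the transition state.

What would you say from the structures alone? A forecaster who saw no number tried this. The forecaster reasoned that C2 should draw the hydrogen molecule toward itself, since it sits between two nitrogens. It reasoned that Ha would move to C2 like a hydride, while Hb would be taken up by N4 like a proton. On the sequence, the forecaster expected C2-Ha to change before Hb-Ha, with the cleavage accompanying the transfer to carbon. The forecaster thought that a four-centre addition of dihydrogen should cost a good deal of energy, and it expected the polarity of the cumulated unit to soften that cost. It pictured a transition state lying midway, where breaking and making would be in balance. With no intermediate in sight, the forecaster expected a path in one stage.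

Now we walk the path, and you need two conventions. For the energies, energies are given in electronic energy at B3LYP-D3(BJ)/def2-SVP in the gas phase, unless something else is named, and a barrier is counted from the complex of the two partners. For the bonds, by bond order is meant the Wiberg bond order in the IAO basis, by charge the IAO charge.

Where is the top of the climb, and where do the two hydrogens stand there? Keep your eye on the four-membered ring: at 55% of the stretch of the path in which the bonds change the electronic energy at B3LYP-D3(BJ)/def2-SVP in the gas phase is 60.0 kcal/mol above the complex of the two partners, with C2-Ha at 1.53 Å (bond order 0.36), N4-Hb at 1.37 Å (0.38), Hb-Ha at 1.06 Å (0.35). That summit is a barrier in electronic energy above the complex of the two partners at B3LYP-D3(BJ)/def2-SVP in the gas phase that comes to 60.0 kcal/mol. A second level on the same geometry yields a barrier in electronic energy above the complex of the two partners at ωB97M-V/def2-TZVP//B3LYP-D3(BJ)/def2-SVP in the gas phase that comes to 65.0 kcal/mol. On the height, then, the blind forecast of 44.0 kcal/mol for the barrier in electronic energy above the complex of the two partners at B3LYP-D3(BJ)/def2-SVP in the gas phase was 16.0 kcal/mol too low.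

How about the position of the summit? The blind forecast that the transition state would be central holds: judged by how far the bond changes have come, the transition state is central.

Next, ask about the two new bonds to hydrogen. In the calculation, along the path N4-Hb and C2-Ha change together. Now the sequence involving the hydrogen molecule itself. The blind forecast that C2-Ha would change before Hb-Ha along the path has the numbers leaning against it: the bond orders put Hb-Ha ahead, though not by enough on every measure for a firm call.

As to the form of the whole path, the forecast that the path would run in one stage holds: the path runs in one stage.

Finally, go on toward the product end and look at the same three distances once again. What remains of the hydrogen molecule there? The computed path shows that at 96% of the stretch of the path in which the bonds change the electronic energy at B3LYP-D3(BJ)/def2-SVP in the gas phase is 13.9 kcal/mol above the complex of the two partners, with C2-Ha at 1.28 Å (bond order 0.81), N4-Hb at 1.04 Å (0.85), Hb-Ha at 1.56 Å (0.01).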